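In `CC[C:6](=[O:7])/[C:2](c1ccco1)=[C:3](/C)[O:8][SiH3:9]>>CC/[C:6]([O:7][SiH3:9])=[C:2](\c1ccco1)[C:3](C)=[O:8]`, O7-Si9 has to form and O8-Si9 has to break. The silyl group is bonded to O8 in the reactant and to O7 in the product. In the drawing, C6-C2 rises to a double bond and C3-O8 rises to a double bond; O7-C6 drops to a single bond and C2-C3 drops to a single bond. C2 carries the furan ring on both sides, C6 an ethyl group and C3 a methyl group. The step drawn here, read from left to right, is a 1,5-shift of a silyl group between the two oxygens of a silyl enol ether of a 1,3-dicarbonyl compound.

Where do the structures of this step come from? The saddle point and the minima on both sides were optimised at B3LYP-D3(BJ)/def2-SVP in the gas phase, and every other level is a single point on those structures.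

How high is the barrier at that level, and what energy lies between the two sides? Barriers are counted from the reactant at its lowest located minimum; unless something else is named they are given in electronic energy, in the gas phase, at B3LYP-D3(BJ)/def2-SVP. To carry the silyl group across from O8 to O7, the calculation needs a barrier of 4.3 kcal/mol in electronic energy above the reactant at its lowest located minimum at B3LYP-D3(BJ)/def2-SVP in the gas phase. Reactant and product are set against each other by a reaction energy in electronic energy between the separate, relaxed molecules of the two sides at B3LYP-D3(BJ)/def2-SVP in the gas phase that comes to 0.1 kcal/mol.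

What becomes of these two numbers when the functional stays and the basis set changes? The level to ask is B3LYP-D3(BJ)/def2-TZVP. The transfer of the silyl group there comes with a barrier of 4.2 kcal/mol in electronic energy above the reactant at its lowest located minimum at B3LYP-D3(BJ)/def2-TZVP//B3LYP-D3(BJ)/def2-SVP in the gas phase. Reactant and product are related by a reaction energy in electronic energy between the separate, relaxed molecules of the two sides at B3LYP-D3(BJ)/def2-TZVP//B3LYP-D3(BJ)/def2-SVP in the gas phase that comes to -0.3 kcal/mol. Going from B3LYP-D3(BJ)/def2-SVP to B3LYP-D3(BJ)/def2-TZVP//B3LYP-D3(BJ)/def2-SVP, in electronic energy in the gas phase, moves the barrier, counted from the reactant at its lowest located minimum, by 0.1 kcal/mol, which counts as about the same.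

What happens when the basis set stays and another functional takes over? The next level to ask is M06-2X/def2-TZVP. For the same step, the saddle point stands at a barrier of 4.6 kcal/mol in electronic energy above the reactant at its lowest located minimum at M06-2X/def2-TZVP//B3LYP-D3(BJ)/def2-SVP in the gas phase. Between the two sides lies a reaction energy in electronic energy between the separate, relaxed molecules of the two sides at M06-2X/def2-TZVP//B3LYP-D3(BJ)/def2-SVP in the gas phase that comes to 0.1 kcal/mol. Going from B3LYP-D3(BJ)/def2-SVP to M06-2X/def2-TZVP//B3LYP-D3(BJ)/def2-SVP, in electronic energy in the gas phase, moves the barrier, counted from the reactant at its lowest located minimum, by 0.3 kcal/mol, which counts as about the same.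

One functional remains to be asked about, and with it one question: what does ωB97M-V/def2-TZVP give for this saddle point? The silyl group crosses here over a barrier of 3.6 kcal/mol in electronic energy above the reactant at its lowest located minimum at ωB97M-V/def2-TZVP//B3LYP-D3(BJ)/def2-SVP in the gas phase. The two sides stand in a reaction energy in electronic energy between the separate, relaxed molecules of the two sides at ωB97M-V/def2-TZVP//B3LYP-D3(BJ)/def2-SVP in the gas phase that comes to -0.1 kcal/mol. Going from B3LYP-D3(BJ)/def2-SVP to ωB97M-V/def2-TZVP//B3LYP-D3(BJ)/def2-SVP, in electronic energy in the gas phase, moves the barrier, counted from the reactant at its lowest located minimum, by 0.7 kcal/mol, which counts as about the same.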